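Question: follow `C[Si](C)(C)C[C@@H:7]1[CH:3]=[CH:8][CH2:1][O:9][S@@:5]1=O>>C[Si](C)(C)C/[CH:7]=[CH:3]/[CH:8]=[CH2:1].O=[S:5]=[O:9]` along its path, from the reactant end to the product end, and give its barrier.

Answer: the reactant end holds the closed ring `C[Si](C)(C)C[C@@H:7]1[CH:3]=[CH:8][CH2:1][O:9][S@@:5]1=O`. Its six ring atoms run S5, C7, C3, C8, C1, O9 and back to S5. C7 carries a hydrogen and the methylene group that bears the trimethylsilyl group. C3 and C8 share the ring's double bond. C1 is a ring methylene between C8 and O9. S5 is bonded to C7 and O9 and carries another oxygen through a double bond.

The step drawn here, read from left to right, is a retro-hetero-Diels-Alder loss of sulfur dioxide from a sultine to a diene.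

Set the two sides against each other and the changes can be read off. C7-S5 breaks and C1-O9 breaks, which frees S5 with O9 and its other oxygen as `O=[S:5]=[O:9]`. The four carbons stay behind as the diene `[CH2:1]=[CH:8]/[CH:3]=[CH:7]/C[Si](C)(C)C`. The trimethylsilyl group stays on its methylene, and that methylene stays on C7. In the drawing, C7-C3 rises to a double bond, C8-C1 rises to a double bond, C3-C8 drops to a single bond, and O9-S5 rises to a double bond.

Two conventions come in here. The level is B3LYP-D3(BJ)/def2-SVP in the gas phase and the energies are given in electronic energy, unless something else is named; a barrier is counted from the minimum at the reactant end of the path. Furthermore, the bond orders are of Wiberg's kind, in the IAO basis. The path has a single stage.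

The bonds to read along the path are C7-S5 and C1-O9. At 25% of the stretch of the path in which the bonds change the electronic energy at B3LYP-D3(BJ)/def2-SVP in the gas phase is 8.1 kcal/mol above the minimum at the reactant end of the path, with C7-S5 at 2.02 Å (bond order 0.70), C1-O9 at 1.46 Å (0.90).

Where does the transition state lie? The transition state comes at 58% of the stretch of the path in which the bonds change.

What do C7-S5 and C1-O9 show at that point? At 58% of the stretch of the path in which the bonds change the electronic energy at B3LYP-D3(BJ)/def2-SVP in the gas phase is 19.8 kcal/mol above the minimum at the reactant end of the path, with C7-S5 at 2.39 Å (bond order 0.36), C1-O9 at 1.85 Å (0.49).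

How far have the bond changes come there? Judged by how far the bond changes have come at the transition state, 54% on average (under 40% early, over 60% late), the transition state is central; the per cent of the stretch says where it lies on the way, which is another measure.

At the transition state the reacting atoms form a ring of six atoms, and its shape is endo.

How high is the barrier? The path carries a barrier of 19.8 kcal/mol in electronic energy above the minimum at the reactant end of the path at B3LYP-D3(BJ)/def2-SVP in the gas phase. Beside it stands a barrier of 26.7 kcal/mol in electronic energy above the minimum at the reactant end of the path at ωB97M-V/def2-TZVP//B3LYP-D3(BJ)/def2-SVP in the gas phase.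

Past the transition state, C7-S5 and C1-O9 are the bonds to read again. At 97% of the stretch of the path in which the bonds change the electronic energy at B3LYP-D3(BJ)/def2-SVP in the gas phase is 9.5 kcal/mol above the minimum at the reactant end of the path, with C7-S5 at 2.72 Å (bond order 0.09), C1-O9 at 2.60 Å (0.06). The point at 97% of that stretch is not the path's end: its energy stands 2.8 kcal/mol above the minimum at the product end of the path. The calculation gives a reaction energy of 6.7 kcal/mol in electronic energy between the minima at the two ends of the path at B3LYP-D3(BJ)/def2-SVP in the gas phase.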